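How high is the barrier when a copper boryl complex meets a terminal alkene? The step reads as follows: `[Cu:5]<-1(<-[P:4](c2ccccc2)(C)C)(<-[CH:2](Cn2c(cs\c2=N/N=C/C=C/c2ccco2)-c2ccc(N)cc2)=[CH2:1]1)[B:3]1OC(C)(C(C)(O1)C)C>>[Cu:5]([C@H:2](Cn1c(-c2ccc(cc2)N)cs\c1=N/N=C/C=C/c1ccco1)[CH2:1][B:3]1OC(C(C)(C)O1)(C)C)<-[P:4](C)(c1ccccc1)C`. As drawn, the step is an insertion of an alkene into a copper-boron bond that leaves copper on the inner carbon. An arrow in the drawing shows a ligand atom that lends electrons to the metal, and arrows from neighbouring carbons stand together for one side-on hold. In the starting complex Cu5 bears dimethylphenylphosphine, and beside it the metal carries a pinacol boryl group through B3 and the alkene C1-C2. C2 bears a methylene group that ends in a thiazoline ring with an aminophenyl group and a furan-tipped azine chain. As the drawing has it, C1-B3 forms, and Cu5-B3 and Cu5-C1 break. The origin of geometries and energies is OrbMol v2, which is a neural network potential; OrbMol v2 was fitted to ωB97M-V/def2-TZVPD, and a small network trained at this level on like steps corrected energies and geometries alike. The complex was computed as a singlet throughout.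

The forecaster had the drawing, the kind of step, the method and a note on the starting form, and no number. The forecaster read the trigonal start as an alkene held side-on beside a strongly donating boryl group, and it judged that the empty orbital on B3 could accept density from C1, making the step an easy migration. It expected boron to go to the less hindered methylene end, with copper staying on C2. It reasoned that the phosphine donated less than a bulky carbene would, yet left the metal open and added little strain. It judged that the ring-bearing methylene on C2 slightly hindered the approach and made the alkene less electrophilic than a conjugated one, and it therefore expected a barrier above that of an activated alkene yet still small. It placed the saddle early to middling, reasoning that Cu5-B3 would stretch only moderately while C1-B3 stayed long. It expected a large driving force, reasoning that a carbon-boron sigma bond and a copper-alkyl bond replaced the weak copper-boron bond and the alkene pi bond. It pictured the product as a linear alkyl copper, perhaps helped by the ester oxygen or the ring's heteroatoms, and it judged the secondary alkyl on copper a little weaker than a primary one.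

The scale is gas-phase electronic energy, from the starting minimum. The step passes over a saddle point 13.0 kcal/mol above the start. The barrier rests on one starting conformer. On the barrier the forecaster named 11.0 kcal/mol, which is 2.0 kcal/mol too low. The step ends 22.8 kcal/mol below its start, which leaves 35.8 kcal/mol for the reverse step. For end minus start the guess stood at -24.0 kcal/mol, 1.2 kcal/mol too low. Cu5-B3 is 2.04 Å in the first minimum and 2.09 Å at the saddle point. For Cu5-B3 in the transition state the forecast stood at 2.18 Å, 0.09 Å too long. Cu5-C1 is 2.03 Å in the first minimum, 2.00 Å at the saddle and 3.04 Å in the second minimum. In the second minimum C1-B3 comes to 1.56 Å, and the saddle-point length of C1-B3 is left out, as the method fixes it less well. In the first minimum C2-C1 is 1.38 Å, at the transition state 1.48 Å, in the second minimum 1.54 Å. At the transition state Cu5-C2 comes to 2.00 Å; it is 2.09 Å in the first minimum and 1.95 Å in the second minimum. At the saddle point Cu5-P4 measures 2.16 Å; it is 2.24 Å in the first minimum and 2.21 Å in the second minimum. The direction of addition was fixed by the drawing and not found by the calculation, and the direction that puts Cu5 on C1 is not covered here, and no other reactive group of the molecule was tried.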